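Student: Looking at `[H]/N=C(\N)N1CCC(CC1)C/[C:1](=[CH:3]\N1C([C@@H](NS(=O)(=O)c2ccccc2)CCCC1)=O)[O:7][CH2:6][CH:9]=[CH2:5]>>C([C:1]([C@H:3](N1CCCC[C@@H](C1=O)NS(=O)(c1ccccc1)=O)[CH2:5][CH:9]=[CH2:6])=[O:7])C1CCN(/C(N)=N/[H])CC1`, how high is the barrier, and how long are C5-C3 and C6-O7 at the saddle?

Tutor: The forecaster thought of the unsubstituted parent of this step and asked how the substituents would shift its barrier. It reasoned that the alkyl chain on C1 should help modestly by stabilising the developing polarisation. The forecaster argued that the lactam nitrogen on C3 should act as a donor with its lone pair partly tied up by the amide carbonyl. It expected a polarised transition state with negative charge on the vinyl-oxygen fragment and positive charge on the allyl fragment, and mistakenly took that donor to stabilise this polarisation, which lone-pair donation to C3 would oppose. Yet the forecaster also judged a donor at this position to be poorly matched to that charge pattern. The lactam should also hinder C5 as it nears C3. The forecaster concluded that the net effect should be a reduction of the parent's barrier. The remote piperidine with its guanidine group should contribute little. The forecaster expected C6-O7 to be stretched slightly beyond its length in the parent because the substituents should favour a looser structure. It expected C5-C3 to stay long given the lactam on C3 and the dissociative character of the transition state.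

Now read the drawing itself. In the reactant, C1 is double-bonded to C3 and carries O7 and a methylene group linked to a piperidine ring. O7 joins C1 to the allyl group, whose carbons run C6, C9, C5. The lactam ring has seven atoms and carries a sulfonamide on the carbon next to its carbonyl. Between the two drawings, C5-C3 forms and C6-O7 breaks, while C1-C3 drops to a single bond, O7-C1 becomes a double bond, C5-C9 drops to a single bond and C9-C6 rises to a double bond.

The drawing shows the Claisen rearrangement of an allyl enol ether.

The origin of both geometries and energies is OrbMol v2 (a neural network potential). Numbers mean gas-phase electronic energy, measured from the minimum at the start of the path.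

How high does the barrier lie, then? The calculation arrives at a barrier of 29.9 kcal/mol. The blind guess of 26.0 kcal/mol for the barrier lay 3.9 kcal/mol too low. For the step as a whole there is a -27.2 kcal/mol reaction energy, between the two end minima. The path was traced from a single initial conformer.

Now the bond that breaks. The optimised structures give C6-O7 measuring 1.43 Å at the path's reactant end and C6-O7 at 1.93 Å at the transition state. The guess of 1.95 Å for C6-O7 turned out 0.02 Å too long.

Bond orders are Wiberg values, from GFN2-xTB. Around the breaking bond, the saddle point shows C6-O7 with a bond order of 0.42 at the transition state next to C9-C6 with a bond order of 1.40. The same structure has C1-C3 with a bond order of 1.39, O7-C1 with a bond order of 1.40 and C5-C9 with a bond order of 1.53. The bond that forms appears with C5-C3 with a bond order of 0.32.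

Last comes the length of that new bond. The computed structures have C5-C3 measuring 1.53 Å at the path's product end and C5-C3 at 2.26 Å in the transition structure. The forecast of 2.35 Å for C5-C3 ended up 0.09 Å too long. The potential aims to copy ωB97M-V with def2-TZVPD. The energy of the saddle point was lowered by three tenths of a kcal/mol, a correction fitted to DFT on like steps.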